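Question: for the rearrangement `C/[C:8]([N:1](O)[C:6](N)=O)=[CH:5]/C>>C/[C:8](=[N:1]\O)[C@@H:5](C)[C:6](N)=O`, what would a reader of the structures alone forecast for the transition state and the barrier, and what does the calculation give?

The forecaster pictured the step as a shift of the carbamoyl carbon from the hydroxylamine nitrogen to the outer carbon of the neighbouring double bond. What the drawn structures show can be read directly. In the reactant `C/[CH:5]=[C:8](/C)[N:1](O)[C:6](N)=O`, N1 carries a hydroxyl group, the carbamoyl carbon C6 and the alkene carbon C8, and C8 is double-bonded to C5. In the product `C/[C:8](=[N:1]\O)[C@@H:5](C)[C:6](N)=O`, C6 sits on C5. Between the two pictures C6-N1 breaks and C5-C6 forms. C5-C8 drops to a single bond, and C8-N1 rises to a double bond. The reacting atoms N1, C8, C5 and C6 make up a ring of four atoms at the transition state.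

The forecaster reasoned that the carbonyl carbon could take up electron density from the alkene carbon while the nitrogen lone pair is released toward C8. It reasoned that no charged intermediate would be needed, so that the shift should happen as one event. The forecaster thought that a ring of four atoms would be costly. It reasoned that the conjugation between the nitrogen and the carbonyl group would be lost before the new carbon-carbon bond is made in full, so that the barrier should be high. The hydroxyl group and the two methyl groups were expected to help somewhat, but the forecaster judged that they would not change the picture. For the energy balance the forecaster argued that the product would gain a strong carbon-carbon bond and a carbon-nitrogen double bond, while it would give up the conjugation of the urea-type unit. The forecaster concluded that the step should be moderately downhill, so that the transition state should be central. On the geometry the forecaster pictured a stretched breaking bond, and it expected the forming bond to be still long.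

Now the calculation, geometry before energies. The saddle point shows lengths of 1.58 Å for C6-N1 and 2.16 Å for C5-C6 at the transition state. To put the bonding there in numbers, bond orders are Wiberg bond orders in the IAO basis and charges are IAO charges, at B3LYP-D3(BJ)/def2-SVP on the data set's geometries. For the carbamoyl carbon's bonds in the ring the calculation gives a bond order of 0.73 for C6-N1 at the transition state and a bond order of 0.37 for C5-C6. For the remaining sides of the ring it gives a bond order of 1.18 for C5-C8 and a bond order of 1.55 for C8-N1. As shares of the whole change: C6-N1 has made 34% of its change in bond order, and C5-C6 has made 38% of its change in bond order. On average the two forming and breaking bonds stand at 36% of their change in bond order. The charges in the ring come out as 0.45 e on C6, -0.30 e on C5 and 0.04 e on N1.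

For the energies a convention is needed: barriers are counted from the reactant as the data set optimised it on its own; unless something else is named they are given in electronic energy, in the gas phase, at B3LYP-D3/TZVP. The saddle point and the energies, at B3LYP-D3/TZVP, come from the RGD1 data set, which assigned the saddle point to this reaction with a trained classifier and reports no path followed from it at a DFT level; ours, on the data set's geometries, are the bond orders and charges, at B3LYP-D3(BJ)/def2-SVP. The data set lists this step in the opposite direction: the side told here as the reactant is the one that it lists as the product, and the barrier told here is counted from the data set's own energies of the saddle point and of that side. The calculation gives a 57.7 kcal/mol barrier in electronic energy at B3LYP-D3/TZVP in the gas phase (above the reactant as the data set optimised it on its own). For the balance between the two sides it gives a reaction energy in electronic energy at B3LYP-D3/TZVP in the gas phase (between the molecules of the two sides, each as the data set optimised it on its own) that comes to -10.8 kcal/mol. For the back reaction it gives a reverse barrier in electronic energy at B3LYP-D3/TZVP in the gas phase (above the product as the data set optimised it on its own) that comes to 68.5 kcal/mol.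

The verdicts, item by item. On the breaking bond: the blind forecast of 1.88 Å for C6-N1 at the transition state came out 0.30 Å too long. On the forming bond: the forecast of 2.15 Å for C5-C6 came out 0.01 Å too short, which counts as a hit. On the position of the transition state: the blind forecast that the transition state would be central does not hold: this is an early transition state. On the barrier: the blind forecast of 39.0 kcal/mol for the barrier in electronic energy at B3LYP-D3/TZVP in the gas phase (above the reactant as the data set optimised it on its own) came out 18.7 kcal/mol too low.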